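Look at the drawing with me: `CC[C:8]1=[CH:7][CH:5]=[CH:4][C@@:9]1(C)[CH:2]=O>>CC[C@:8]1([CH:2]=O)[CH:7]=[CH:5][CH:4]=[C:9]1C`. What sits on the reacting atoms? On the left, C9 is a ring carbon bonded to four carbons: two in the ring, one of a methyl group, and C2, the carbon of a formyl group. Next to it stands C8, which carries an ethyl group and is joined to C7 by a ring double bond. The ring has five carbons. On the right, the formyl group stands on C8 beside the ethyl group, and C9 keeps its methyl group.

Which bonds change? C2-C9 breaks and C2-C8 forms. In the ring, C8-C7 drops to a single bond, C7-C5 rises to a double bond, C5-C4 drops to a single bond, and C9-C4 rises to a double bond. The step drawn here, read from left to right, is a [1,5]-sigmatropic shift of an acyl group around a cyclopentadiene ring.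

Where do the geometries come from? The saddle point and the minima on both sides were optimised at B3LYP-D3(BJ)/def2-SVP, and every other level you will meet is a single point on those geometries. How high is the barrier at that level? What does each of the other levels give, and how far does each number lie from the first one?

Start with the geometry's own level. What follows is electronic energy at B3LYP-D3(BJ)/def2-SVP in the gas phase, with each barrier counted from the reactant at its lowest located minimum, wherever nothing else is named. On the way over, the reactant meets a barrier of 13.3 kcal/mol above the reactant at its lowest located minimum, in electronic energy at B3LYP-D3(BJ)/def2-SVP in the gas phase. The step as a whole comes with a -0.5 kcal/mol reaction energy between the reactant and the product, each at its lowest located minimum, in electronic energy at B3LYP-D3(BJ)/def2-SVP in the gas phase.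

Now take the next single point on those geometries. What does it give for the saddle point? You get a barrier of 12.8 kcal/mol above the reactant at its lowest located minimum, in electronic energy at M06-2X/6-311+G(d,p)//B3LYP-D3(BJ)/def2-SVP in the gas phase. For the two ends of the step, you get a -0.4 kcal/mol reaction energy between the reactant and the product, each at its lowest located minimum, in electronic energy at M06-2X/6-311+G(d,p)//B3LYP-D3(BJ)/def2-SVP in the gas phase. And how far is that barrier from the one you started with? Set against B3LYP-D3(BJ)/def2-SVP, M06-2X/6-311+G(d,p)//B3LYP-D3(BJ)/def2-SVP moves the barrier, counted from the reactant at its lowest located minimum, by 0.5 kcal/mol: the two values count as about the same; both barriers are in electronic energy in the gas phase.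

One single point remains, again on each geometry. Here the step has a barrier of 14.2 kcal/mol above the reactant at its lowest located minimum, in electronic energy at ωB97X-D/6-311+G(d,p)//B3LYP-D3(BJ)/def2-SVP in the gas phase. Its two ends give a -0.5 kcal/mol reaction energy between the reactant and the product, each at its lowest located minimum, in electronic energy at ωB97X-D/6-311+G(d,p)//B3LYP-D3(BJ)/def2-SVP in the gas phase. And the shift this time? Set against B3LYP-D3(BJ)/def2-SVP, ωB97X-D/6-311+G(d,p)//B3LYP-D3(BJ)/def2-SVP moves the barrier, counted from the reactant at its lowest located minimum, by 0.9 kcal/mol: the two values count as about the same; both barriers are in electronic energy in the gas phase.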